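`CC(C)(c1cccc(Cl)c1)[C:8]#[CH:5].Cl[B:7](Cl)[Cl:6]`

Which bonds have to be made and broken among C8, C5, B7 and Cl6 in `CC(C)(c1cccc(Cl)c1)[C:8]#[CH:5].Cl[B:7](Cl)[Cl:6]>>CC(C)(c1cccc(Cl)c1)/[C:8](=[CH:5]/[Cl:6])[B:7](Cl)Cl`? As drawn, from left to right, this step is a haloboration of an alkyne, boron and the halogen adding to one side over four centres. Take the left-hand side one molecule at a time. What is the organic molecule? It is a terminal alkyne. C5 is the end carbon of the triple bond and carries one hydrogen. C8 is the inner carbon of that triple bond, and its remaining bond leads to a quaternary carbon. That quaternary carbon bears two methyl groups and a phenyl ring with a chlorine at the meta position. And the other molecule? It is boron trichloride: B7 carries three chlorines, and the labels single out one of them as Cl6. You see no formal charge on any atom of either molecule.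

Now the changes, one bond at a time. The C8-B7 bond forms, and this joins the boron to the inner alkyne carbon. The C5-Cl6 bond forms, and this gives the end carbon a chlorine. The B7-Cl6 bond breaks, so the chlorine on C5 is one that boron carried on the left. That makes two bonds formed and one broken. What is new in the product? C8-C5 is now a double bond, C5 bears its hydrogen and Cl6, C8 bears B7 and the quaternary carbon, and B7 bears two chlorines. As drawn, Cl6 and B7 stand cis across the double bond.

The two barriers told here count from the separated molecules; in this class two molecules meet at the saddle point; all at B3LYP-D3(BJ)/def2-SVP, geometries and harmonic frequencies too, as ideal gases at 298.15 K and 1 atm each. From electronic to Gibbs free energy a barrier adds three changes: zero-point energy, thermal enthalpy, and entropy times minus the temperature. This step shows 13.9 kcal/mol as electronic barrier and 27.5 kcal/mol in free energy, hence a correction of +13.6 kcal/mol. By itself the entropy term is +13.5 kcal/mol: two molecules that moved freely are one unit at the saddle point, and that motion is now vibration. Over 87 counted steps of the class: a median correction of +12.6 kcal/mol, +11.2 kcal/mol to +13.9 kcal/mol for four in five; this step's correction lies inside that range. A margin of 1.4 kcal/mol around the electronic barrier plus 12.6 kcal/mol took in at least four in five of these steps: keep it for a further step. On this step the rule predicts 26.5 kcal/mol, the calculation finds 27.5 kcal/mol, 1.0 kcal/mol away, inside the margin.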